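The propanoyl member: `CCC(=O)[C:2](=[CH2:4])[CH2:1][N+:6](C)(C)[O-:5]>>CCC(=O)[C:2]([CH2:4][O:5][N:6](C)C)=[CH2:1]`

The ethyl member: `CC[C:2](=[CH2:4])[CH2:1][N+:6](C)(C)[O-:5]>>CC[C:2]([CH2:4][O:5][N:6](C)C)=[CH2:1]`

As drawn, from left to right, either reaction is a [2,3]-Meisenheimer rearrangement of an allylic amine oxide.

What stays the same in the propanoyl member and the ethyl member is the reacting frame. Each starting molecule is an amine oxide: N6 carries two methyl groups and a formal positive charge, and it is bonded to O5, which has a formal negative charge. N6 is also bonded to the methylene carbon C1, and C1 is bonded to C2. C2 holds a double bond to the terminal methylene carbon C4. In both reactions, the C4-O5 bond forms and the C1-N6 bond breaks. The C2-C1 bond rises to a double bond, and the C4-C2 bond drops to a single bond. The nitrogen-oxygen bond stays in place.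

The one change is the third substituent on C2. The propanoyl member has a propanoyl group there, joined through its carbonyl carbon; the ethyl member has an ethyl group, joined through its methylene carbon. C2 keeps its three neighbours and stands next to C1 and C4, the carbons where a bond breaks and a bond forms.

Both products are neutral. O5 links C4 to N6, which keeps its two methyl groups, and C1 is the new terminal methylene carbon.

A barrier means, for both members, the height above the reactant at its lowest located minimum; each structure is the one optimised at B3LYP-D3(BJ)/def2-SVP, whatever the level of its energy; gaps of 1.0 kcal/mol or less are left uncalled; every barrier below is an electronic energy in the gas phase.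

At B3LYP-D3(BJ)/def2-SVP one finds a barrier of 10.0 kcal/mol for the propanoyl member and of 14.9 kcal/mol for the ethyl member, a gap of 4.9 kcal/mol with the propanoyl member as the lower.

The barriers at ωB97M-V/def2-TZVP are 17.3 kcal/mol for the propanoyl member and 25.3 kcal/mol for the ethyl member; the propanoyl member's is the lower by 8.0 kcal/mol.

The change from B3LYP-D3(BJ)/def2-SVP to ωB97M-V/def2-TZVP moves the propanoyl member's barrier by +7.3 kcal/mol and the ethyl member's by +10.4 kcal/mol; taken as the ethyl member's barrier less the propanoyl member's, the gap is +4.9 kcal/mol at B3LYP-D3(BJ)/def2-SVP and +8.0 kcal/mol at ωB97M-V/def2-TZVP, a move of 3.1 kcal/mol.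

Over 196 counted pairs, made of 103 reactions of this class, the sizes of the moves have these medians: 10.5 kcal/mol for a barrier, 1.1 kcal/mol for a gap; for eight of ten gaps the move is 2.6 kcal/mol or less; the order that is called at B3LYP-D3(BJ)/def2-SVP, in 110 pairs, stands at ωB97M-V/def2-TZVP in 96, is turned round in none and is too close to call in 14; the class's count takes in this pair too.

For a further pair of this class, the gap at ωB97M-V/def2-TZVP is estimated as the gap at B3LYP-D3(BJ)/def2-SVP, plus or minus 2.6 kcal/mol in eight cases of ten; a barrier by itself moves by 10.5 kcal/mol in the median, at least twice as far as a gap (1.1 kcal/mol); none of these numbers says how accurate either level is.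

Here the gap moves by 3.1 kcal/mol, which is beyond the allowance of 2.6 kcal/mol; the propanoyl member has the lower barrier at B3LYP-D3(BJ)/def2-SVP and at ωB97M-V/def2-TZVP alike: the order holds.

How often such an estimate holds was counted on some computed cases of the class; for further cases it may hold less often.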